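Look at the two alkynes on the board, `Fc1cccc(C[C:3]#[CH:1])c1` and `CCOC(=O)C[C:3]#[CH:1]`. Each carries a methylene on C3, and C1 bears only hydrogen. On that methylene sits the one group that differs: a 3-fluorophenyl ring in one member, an ethoxycarbonyl group in the other. The partner is the same in both, `C[CH:5]=[N+:6]=[N-:9]`, with a methyl group on C5. What happens when they meet? Here are the two reactions as drawn: `C[CH:5]=[N+:6]=[N-:9].Fc1cccc(C[C:3]#[CH:1])c1>>C[C@H:5]1[N:6]=[N:9][CH:1]=[C:3]1Cc1cccc(F)c1` and `C[CH:5]=[N+:6]=[N-:9].CCOC(=O)C[C:3]#[CH:1]>>CCOC(=O)C[C:3]1=[CH:1][N:9]=[N:6][C@@H:5]1C`. C5-C3 forms and N9-C1 forms, so a ring of five atoms closes, holding C5, N6, N9, C1 and C3. Where does the varied group stand relative to all this? It stands one carbon away from C3, an atom that gains a bond.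

What could you work out from the drawings alone? The forecaster reasoned that the filled orbital of the dipole would meet the empty orbital of the alkyne, and that a group pulling density out of the triple bond should lower the barrier. It reasoned that the methylene would leave only inductive and through-space effects to act. The forecaster judged the ester group a stronger inductive acceptor than the fluorinated ring, and it expected C3 to be made more electrophilic toward C5. The forecaster expected the carbonyl oxygen to sit near N6 in the transition state and to stabilise it. The forecaster concluded that the ethoxycarbonyl member would have the lower barrier, and it guessed a definite size for the gap.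

The setting, unless another is named: electronic energy, ωB97M-V/def2-TZVP//B3LYP-D3(BJ)/def2-SVP, the gas phase, with a barrier measured from the complex of the two partners. On the ranking of the two members, the blind forecast that the ethoxycarbonyl member would have the lower barrier does not hold: the barrier in electronic energy above the complex of the two partners at ωB97M-V/def2-TZVP//B3LYP-D3(BJ)/def2-SVP in the gas phase for the ethoxycarbonyl member, 20.2 kcal/mol, is higher than that for the 3-fluorophenyl member, 18.9 kcal/mol. As for the size of the gap, the blind forecast of 1.5 kcal/mol for the gap by which the ethoxycarbonyl member would lie below the other, both barriers taken in electronic energy above the complex of the two partners at ωB97M-V/def2-TZVP//B3LYP-D3(BJ)/def2-SVP in the gas phase, came out 2.8 kcal/mol too large.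

What, then, does the change of group do to the barrier? The barrier in electronic energy above the complex of the two partners at ωB97M-V/def2-TZVP//B3LYP-D3(BJ)/def2-SVP in the gas phase of the 3-fluorophenyl member lies 1.3 kcal/mol below that of the ethoxycarbonyl member.

Now you look at each member's transition state. By bond order is meant the Wiberg bond order in the IAO basis, by charge the IAO charge, at B3LYP-D3(BJ)/def2-SVP. Start with C5-C3, the bond at the carbon that carries the methylene, and then take N9-C1 and the charges on the four atoms that join up. The two members are about the same in the share of its change in bond order that C5-C3 has made, the share of its change in bond order that N9-C1 has made, the charge on C5, the charge on N9, the charge on C3 and the charge on C1, all at the transition state. Where on the path does each saddle point stand? The transition state is early in both members.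

And where does the step end? The reaction energy in electronic energy between the minima at the two ends of the path at ωB97M-V/def2-TZVP//B3LYP-D3(BJ)/def2-SVP in the gas phase for the ethoxycarbonyl member, -54.3 kcal/mol, and that for the 3-fluorophenyl member, -54.4 kcal/mol, are about the same.

How do the two barriers look at the level that gave the geometries? The 3-fluorophenyl member has a barrier for the 3-fluorophenyl member of 16.8 kcal/mol in electronic energy above the complex of the two partners at B3LYP-D3(BJ)/def2-SVP in the gas phase. The ethoxycarbonyl member has a barrier for the ethoxycarbonyl member of 18.6 kcal/mol in electronic energy above the complex of the two partners at B3LYP-D3(BJ)/def2-SVP in the gas phase.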